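A: In `C[C:5]#[N+:3][CH-:1]/[CH:2]=[C:4](/Cl)[CH3:10]>>C/[CH:5]=[N:3]/[CH:1]=[CH:2]\[C:4](Cl)=[CH2:10]` the groups on the reacting atoms can be read straight off the drawing. C5 carries a methyl group and a triple bond to N3, and N3 holds the positive charge. C4 carries the chlorine, a double bond to C2 and the methyl group whose carbon is C10. H10 is one of the three hydrogens on C10.

B: What lies between C4 and N3?

A: C2 and C1, each with one hydrogen. C1 holds the negative charge and is bonded to N3. So the chain runs from C10 through C4, C2, C1 and N3 to C5.

B: And the drawn product?

A: The former H10 stands on C5 there, and C5 keeps its methyl group. The H10-C5 bond forms and H10-C10 breaks. C10-C4 rises to a double bond, C4-C2 drops to a single bond and C2-C1 rises to a double bond. The chlorine stays on C4, N3 now has a double bond to C5, and the two formal charges are gone from the drawing.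

B: What do we call that?

A: The step drawn here, read from left to right, is a [1,6] shift of hydrogen from a methyl group, cis to the dipole on the far carbon of the vinyl group, to the nitrile carbon of a C-vinyl nitrile ylide, giving a 2-azatriene.

B: Then walk me along it from the reactant end. In what terms do we speak?

A: Energies are given in electronic energy at B3LYP-D3(BJ)/def2-SVP in the gas phase and a barrier is counted from the minimum at the reactant end of the path, unless something else is named. The bond orders are of Wiberg's kind, in the IAO basis and the charges are IAO charges.

B: Fix on H10 and its two partners, C10 and C5. Where does it stand at a point on the climb?

A: 23% of the way along the stretch of the path in which the bonds change, the electronic energy at B3LYP-D3(BJ)/def2-SVP in the gas phase lies 6.1 kcal/mol above the minimum at the reactant end of the path; H10-C5 measures 1.96 Å (bond order 0.08), H10-C10 measures 1.12 Å (0.86).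

B: Where does the transition state lie?

A: 62% of the stretch of the path in which the bonds change lies before the transition state. The two forming and breaking bonds have made 43% of their change in bond order at the transition state, on average: by that measure (under 40% early, over 60% late) it is central; where it lies on the way, in per cent of the stretch, is another measure.

B: How high is that saddle point?

A: The calculation gives a barrier of 11.3 kcal/mol at B3LYP-D3(BJ)/def2-SVP in the gas phase, in electronic energy, above the minimum at the reactant end of the path. Beside it stands a barrier of 13.2 kcal/mol at ωB97M-V/def2-TZVP//B3LYP-D3(BJ)/def2-SVP in the gas phase, in electronic energy, above the minimum at the reactant end of the path. Along the path the bonds change in one stage.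

B: And H10 beyond the saddle point, between C5 and C10?

A: 74% of the way along the stretch of the path in which the bonds change, the electronic energy at B3LYP-D3(BJ)/def2-SVP in the gas phase lies 5.4 kcal/mol above the minimum at the reactant end of the path; H10-C5 measures 1.18 Å (bond order 0.72), H10-C10 measures 1.60 Å (0.20). From the point at 74% of that stretch the energy has 22.0 kcal/mol yet to fall to the minimum at the product end of the path. The step has a -16.6 kcal/mol reaction energy at B3LYP-D3(BJ)/def2-SVP in the gas phase, in electronic energy, between the minima at the two ends of the path.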